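Student: When `CCC[C:4]1=[CH:6][CH2:9][S:8](=O)(=O)[CH2:3]1` gives up sulfur dioxide, what happens to the two carbon-sulfur bonds, and how high is the barrier?

Tutor: Let us begin with what the drawing tells us. S8 carries two oxygens and stands between two methylene carbons, C3 and C9. C3 is bonded to C4, and C4 carries the propyl group and a double bond to C6. C9 is bonded to C6, which carries one hydrogen. The molecule is a five-membered ring. Now compare it with the products, the diene `[CH2:9]=[CH:6][C:4](=[CH2:3])CCC` and sulfur dioxide `O=[S:8]=O`. C9-S8 and C3-S8 break. C9-C6 rises to a double bond, and so does C4-C3. C6-C4 drops to a single bond.

Before we look at any number, let us see what the structures alone suggested to a forecaster. From these changes one would expect the electrons to move in a closed loop through the ring. The forecaster concluded that the step would run in one stage through a single transition state, with no intermediate. The propyl group was thought to break the symmetry of the two leaving bonds. The forecaster reasoned that partial radical or cationic character at C3 would be stabilised by the alkyl substituent, so C3-S8 should lengthen ahead of C9-S8; that premise is probably mistaken, since the propyl group sits on the middle carbon of the allyl unit that starts at C3, and helps little there. The forecaster assumed that the separated products would lie above the ring in electronic energy, and it reasoned that this should push the transition state toward the product side. It judged that the cyclic reorganisation of electrons would keep the geometry compact, and that the transition state would be central. The forecaster thought the barrier would come from breaking two carbon-sulfur bonds, and it expected the new conjugation to pay back part of that cost.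

Now we can walk the path from the reactant end to the product end, and two conventions come with it. Barriers are counted from the minimum at the reactant end of the path; unless something else is named they are given in electronic energy, in the gas phase, at B3LYP-D3(BJ)/def2-SVP. By bond order is meant the Wiberg bond order in the IAO basis.

The spot to look at is the top of the climb, and the things to read there are the two bonds to S8. Where does the transition state lie? The transition state lies at 50% of the stretch of the path in which the bonds change. 50% into the stretch of the path in which the bonds change, the electronic energy at B3LYP-D3(BJ)/def2-SVP in the gas phase stands at 20.1 kcal/mol above the minimum at the reactant end of the path; C9-S8 is 2.45 Å long (bond order 0.28), C3-S8 is 2.19 Å long (0.42). The blind forecast that the transition state would be central holds: judged by how far the bond changes have come, the transition state is central.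

Next comes the height of that point. For this step the calculation gives a barrier in electronic energy above the minimum at the reactant end of the path at B3LYP-D3(BJ)/def2-SVP in the gas phase that comes to 20.1 kcal/mol. Beside it stands a barrier in electronic energy above the minimum at the reactant end of the path at ωB97M-V/def2-TZVP//B3LYP-D3(BJ)/def2-SVP in the gas phase that comes to 34.8 kcal/mol. As for the height, the blind forecast of 35.0 kcal/mol for the barrier in electronic energy above the minimum at the reactant end of the path at B3LYP-D3(BJ)/def2-SVP in the gas phase came out 14.9 kcal/mol too high.

Past the top, the thing to watch is the bond order left between S8 and its two carbons, close to the product end of the stretch. 99% into the stretch of the path in which the bonds change, the electronic energy at B3LYP-D3(BJ)/def2-SVP in the gas phase stands at 9.4 kcal/mol above the minimum at the reactant end of the path; C9-S8 is 2.92 Å long (bond order 0.04), C3-S8 is 2.72 Å long (0.09).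

That leaves your first question: do the two carbon-sulfur bonds change one after the other? C9-S8 is half changed at 41% of the stretch of the path in which the bonds change, and C3-S8 is half changed at 52% of that stretch. Concerning the course of the path, the blind forecast that the path would run in one stage holds: along the path the bonds change in one stage. The forecast that C3-S8 would change before C9-S8 along the path has the numbers leaning against it: they put C9-S8 ahead, though not by enough on every measure for a firm call.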